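`O=[N+]([O-])/[CH:6]=[CH:8]/[CH:11]=[CH:2]\[CH:4]=[CH:10]/[CH:9]=[CH2:7]`

The nitro group sits on C6, and C6 is one end of an open chain of eight carbons. Its neighbour in the chain, C8, carries only hydrogen. The other end of the chain, C7, is a plain methylene, and its neighbour C9 also carries only hydrogen. The step as drawn is `O=[N+]([O-])/[CH:6]=[CH:8]/[CH:11]=[CH:2]\[CH:4]=[CH:10]/[CH:9]=[CH2:7]>>O=[N+]([O-])[C@H:6]1[CH2:7]\[CH:9]=[CH:10]/[CH:4]=[CH:2]\[CH:11]=[CH:8]/1`. As drawn, from left to right, this step is an 8 pi electrocyclic ring closure of an octatetraene. The barrier is counted from the lowest conformer of the tetraene; the reactant end of the computed path is a coiled form of the chain that lies above that conformer, so a height counted from that end is smaller and is not the barrier of the reaction.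

Reading the drawing, C7-C6 forms. C7-C9, C10-C4, C2-C11 and C8-C6 each drop to a single bond, while C9-C10, C4-C2 and C11-C8 each rise to a double bond. The product `O=[N+]([O-])[C@@H]1\C=C/C=C\C=C/C1` has an eight-membered carbon ring, with the nitro group on a ring carbon that now carries one hydrogen.

For anyone planning around this step, three things are open. How high is the climb to the saddle point? Does that height change with the kind of energy quoted? And from which point is it counted?

Unless the sentence names something else, read every energy as electronic energy at ωB97M-V/def2-TZVP on geometries from B3LYP-D3(BJ)/def2-SVP in the gas phase and every barrier as measured from the reactant at its lowest located minimum. Starting from bare electronic energy, the calculation finds a 15.8 kcal/mol barrier at ωB97M-V/def2-TZVP//B3LYP-D3(BJ)/def2-SVP in the gas phase, in electronic energy, above the reactant at its lowest located minimum. Zero-point energy brings us to a 16.3 kcal/mol barrier at ωB97M-V/def2-TZVP//B3LYP-D3(BJ)/def2-SVP in the gas phase, in electronic energy with zero-point energy, above the reactant at its lowest located minimum. Enthalpy comes next, with a 15.4 kcal/mol barrier at ωB97M-V/def2-TZVP//B3LYP-D3(BJ)/def2-SVP in the gas phase, in enthalpy, above the reactant at its lowest located minimum. Harmonic free energy then gives an 18.2 kcal/mol barrier at ωB97M-V/def2-TZVP//B3LYP-D3(BJ)/def2-SVP in the gas phase, in free energy (harmonic, 1 atm), above the reactant at its lowest located minimum. The other standard state gives an 18.2 kcal/mol barrier at ωB97M-V/def2-TZVP//B3LYP-D3(BJ)/def2-SVP in the gas phase, in free energy (harmonic, 1 M), above the reactant at its lowest located minimum.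

The treatment of low modes after Grimme gives each vibration an entropy between that of a harmonic oscillator and that of a free rotor, closer to the rotor the softer the vibration, and it keeps zero-point energy and enthalpy harmonic. That treatment gives a 17.6 kcal/mol barrier at ωB97M-V/def2-TZVP//B3LYP-D3(BJ)/def2-SVP in the gas phase, in free energy (low modes after Grimme, 1 atm), above the reactant at its lowest located minimum. At the other standard state it gives a 17.6 kcal/mol barrier at ωB97M-V/def2-TZVP//B3LYP-D3(BJ)/def2-SVP in the gas phase, in free energy (low modes after Grimme, 1 M), above the reactant at its lowest located minimum.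

The count can also begin at the minimum at the reactant end of the path. From that starting point the calculation has a 5.2 kcal/mol barrier at ωB97M-V/def2-TZVP//B3LYP-D3(BJ)/def2-SVP in the gas phase, in electronic energy, above the minimum at the reactant end of the path.

Now for where the step leads. The step has a reaction energy of -20.4 kcal/mol at B3LYP-D3(BJ)/def2-SVP in the gas phase, in electronic energy, between the minima at the two ends of the path. It also has a reaction energy of -25.6 kcal/mol at ωB97M-V/def2-TZVP//B3LYP-D3(BJ)/def2-SVP in the gas phase, in electronic energy, between the minima at the two ends of the path.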